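The forecaster could see the drawn structures, the list of bonds that change and the level of the calculation, and had none of its numbers. The starting material is `O=CCCC=O`, a chain of four carbons with an aldehyde group at each end. With labels the step reads `O=C[CH2:7][CH2:9][CH:3]=[O:4]>>O=C[CH:7]=[CH2:9].[H][H].[O+:4]#[C-:3]`. On paper the aldehyde carbon C3 gives up both its hydrogen and its link to the chain: C3-H3 breaks and C3-C9 breaks. On the carbon next to the other aldehyde group, C7-H7 breaks. The two freed hydrogens pair up, and H3-H7 forms. What remains is `[CH2:9]=[CH:7]C=O`, hydrogen and carbon monoxide. The atoms H3, C3, C9, C7 and H7 make a ring of five at the transition state.

The forecaster reasoned that three bonds would have to be broken while only one new bond would form. It thought that the ring should press the two hydrogens toward each other in a cramped, bent arrangement. The remaining aldehyde group was expected to help only through conjugation with the developing double bond. The forecaster thought that C3 could ease the loss of its two bonds by sliding toward the electronic state of carbon monoxide. The forecaster concluded that the barrier should be like that of a simple aldehyde falling apart into hydrogen and carbon monoxide. For the geometry, it expected C3-H3 to be clearly stretched and H3-H7 to be only somewhat longer than in free hydrogen. The forecaster judged that bond breaking and bond making would both have gone some way, and it guessed a central transition state.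

Now the calculation. At the start it gives C3-H3 at 1.13 Å at the reactant end of the path, C7-H7 at 1.11 Å and C3-C9 at 1.52 Å. At the saddle point it gives 0.87 Å for H3-H7 and 1.72 Å for C3-H3 and 1.77 Å for C7-H7 and 1.94 Å for C3-C9 at the transition state. For scale, the finished hydrogen molecule has H3-H7 at 0.76 Å at the product end of the path.

How far has each bond gone? A word on the measures: charges are IAO charges and bond orders are Wiberg bond orders in the IAO basis, at B3LYP-D3(BJ)/def2-SVP. By the calculation, H3-H7 has covered 68% of the way to its product bond order at the transition state, and C3-H3 has covered 74% of the way to its product bond order. On the other hydrogen, C7-H7 has covered 76% of the way to its product bond order. For the bond to the chain, C3-C9 has covered 50% of the way to its product bond order. Over the whole set, on average the four forming and breaking bonds stand at 67% of their change in bond order. As for the course of the reaction, the path runs in one stage, and along the path C7-H7 and C3-H3 change together.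

Then the energies, with their convention: what follows is electronic energy at ωB97M-V/def2-TZVP on geometries from B3LYP-D3(BJ)/def2-SVP in the gas phase wherever nothing else is named, with each barrier counted from the minimum at the reactant end of the path. The calculation gives a barrier of 72.0 kcal/mol in electronic energy above the minimum at the reactant end of the path at ωB97M-V/def2-TZVP//B3LYP-D3(BJ)/def2-SVP in the gas phase. For the step from end to end it gives a reaction energy of 35.6 kcal/mol in electronic energy between the minima at the two ends of the path at ωB97M-V/def2-TZVP//B3LYP-D3(BJ)/def2-SVP in the gas phase.

That leaves the guesses, one at a time. On the height of the climb, the blind forecast of 85.0 kcal/mol for the barrier in electronic energy above the minimum at the reactant end of the path at ωB97M-V/def2-TZVP//B3LYP-D3(BJ)/def2-SVP in the gas phase came out 13.0 kcal/mol too high. On the new bond between the hydrogens, the blind forecast of 1.05 Å for H3-H7 at the transition state came out 0.18 Å too long. On the aldehyde hydrogen's old bond, the forecast of 1.45 Å for C3-H3 came out 0.27 Å too short. On where the saddle point stands along the path, the blind forecast that the transition state would be central does not hold: this is a late transition state.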